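`CC[C:1](C)=[N+:4]=[N-:7].CC(=O)O[CH:2]=[CH2:3]`

Look at the ring of five atoms in which the bonds change at the saddle point: C1, N4, N7, C2 and C3. Where do they come from? Three of them, C1, N4 and N7, lie in a row in `CC[C:1](C)=[N+:4]=[N-:7]`, where C1 also carries an ethyl and a methyl group. The other two, C2 and C3, are the alkene carbons of `CC(=O)O[CH:2]=[CH2:3]`; C2 bears the acetoxy group and C3 is the methylene end.

Which bonds must be made? C1-C3 forms and N7-C2 forms, and that joins the two molecules at both ends. What you get is `CC[C@@:1]1(C)[N:4]=[N:7][C@H:2](OC(C)=O)[CH2:3]1`. In the drawing, C3-C2 drops to a single bond, and C1-N4 drops to a single bond as well. The whole step reads `CC[C:1](C)=[N+:4]=[N-:7].CC(=O)O[CH:2]=[CH2:3]>>CC[C@@:1]1(C)[N:4]=[N:7][C@H:2](OC(C)=O)[CH2:3]1`.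

The saddle point and the minima on both sides were optimised at B3LYP-D3(BJ)/def2-SVP; every other level you will meet here is a single point on those structures. So here are the questions for today. How high is the barrier at the level of the geometry? What do the other two levels make of it? And how many kcal/mol lie between them?

You need a convention before any energy appears: unless something else is named, an energy here is an electronic energy at B3LYP-D3(BJ)/def2-SVP in the gas phase, and a barrier is counted from the separated molecules.

Now the barriers, one level after another. For this cycloaddition, the barrier in electronic energy above the separated molecules in the gas phase, always with the saddle point and the minima on both sides as optimised at B3LYP-D3(BJ)/def2-SVP, comes to 9.0 kcal/mol at B3LYP-D3(BJ)/def2-SVP, 12.5 kcal/mol at B3LYP-D3(BJ)/def2-TZVP and 12.9 kcal/mol at ωB97X-D/6-311+G(d,p).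

And the reaction energies? At the geometry's own level the calculation finds a reaction energy of -36.8 kcal/mol in electronic energy between the separate, relaxed molecules of the two sides at B3LYP-D3(BJ)/def2-SVP in the gas phase. Keeping the functional and changing the basis set, you have a reaction energy of -32.8 kcal/mol in electronic energy between the separate, relaxed molecules of the two sides at B3LYP-D3(BJ)/def2-TZVP//B3LYP-D3(BJ)/def2-SVP in the gas phase. The third level yields a reaction energy of -44.0 kcal/mol in electronic energy between the separate, relaxed molecules of the two sides at ωB97X-D/6-311+G(d,p)//B3LYP-D3(BJ)/def2-SVP in the gas phase.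

That leaves the shifts of the barrier against the level of the geometry, in the same order. For the second level, in electronic energy in the gas phase, the change from B3LYP-D3(BJ)/def2-SVP to B3LYP-D3(BJ)/def2-TZVP//B3LYP-D3(BJ)/def2-SVP raises the barrier, counted from the separated molecules, by 3.5 kcal/mol. For the third level, in electronic energy in the gas phase, the change from B3LYP-D3(BJ)/def2-SVP to ωB97X-D/6-311+G(d,p)//B3LYP-D3(BJ)/def2-SVP raises the barrier, counted from the separated molecules, by 4.0 kcal/mol.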